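`c1ccc([C:8]([CH:1]=[C:5]=[O:4])=[O:2])cc1.FC(F)[CH:10]=[O:7]>>FC(F)[C@@H:10]1[O:2][C:8](c2ccccc2)=[CH:1][C:5](=[O:4])[O:7]1`

`c1ccc([C:8]([CH:1]=[C:5]=[O:4])=[O:2])cc1.CCC[CH:10]=[O:7]>>CCC[C@H:10]1[O:2][C:8](c2ccccc2)=[CH:1][C:5](=[O:4])[O:7]1`

The pair shown is made of two reactions of a single class: from left to right as drawn, a [4+2] cycloaddition of an alpha-oxoketene with a carbonyl compound to a 1,3-dioxin-4-one each time.

Both reactions start from the same alpha-oxoketene. It has a phenyl group on the ketone carbon C8, which holds O2. Next to C8 stands C1, double-bonded to the ketene carbon C5, and C5 is double-bonded to O4. The partner on the left-hand side is an aldehyde, with C10 double-bonded to O7. In the difluoromethyl member that aldehyde carries a difluoromethyl group on C10, and in the propyl member it carries a propyl group there.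

The right-hand side of each reaction is one molecule, a six-membered ring that runs O2, C8, C1, C5, O7, C10 and back to O2. Two bonds are new on that side, O2-C10 and C5-O7, and these two join the partners. No pair of atoms loses its bond outright. O2-C8 drops to a single bond, C1-C5 drops to a single bond, C10-O7 drops to a single bond, and C8-C1 rises to a double bond. In the ring, C5 is the carbonyl carbon of an ester, with O4 outside the ring, and C8 carries the phenyl group.

The changed group is the one difference between the two members. On the left-hand side it sits directly on C10, an atom whose bonds change. On the right-hand side it sits on that same atom, now the ring carbon between O2 and O7.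

Reaction energies are ranked with their signs, the more negative being the lower, and not ranked at 1.0 kcal/mol or less apart; only the level changes; the reaction energies stay electronic and in the gas phase; for both members the reaction energy is taken between the separate, relaxed molecules of the two sides, right-hand side less left-hand side; the four numbers rest on the structures optimised at B3LYP-D3(BJ)/def2-SVP. Taken at B3LYP-D3(BJ)/def2-SVP, the reaction energy is -37.1 kcal/mol in the difluoromethyl member's case and -34.1 kcal/mol in the propyl member's; the difference comes to 3.0 kcal/mol, and the lower value belongs to the difluoromethyl member. At B3LYP-D3(BJ)/def2-TZVP the reaction energy of the difluoromethyl member is -29.1 kcal/mol and that of the propyl member -27.5 kcal/mol; the two differ by 1.6 kcal/mol, with the difluoromethyl member the lower. On paper, the propyl member's reaction forwards and the difluoromethyl member's backwards add up to an exchange, whose energy is the propyl member's reaction energy less the difluoromethyl member's. As the level changes, the difluoromethyl member's reaction energy shifts by +8.0 kcal/mol, the propyl member's by +6.6 kcal/mol; the difference between the two changes by 1.4 kcal/mol, from +3.0 kcal/mol to +1.6 kcal/mol. The count for this class covers 824 pairs built from 468 reactions: the median sizes are 7.5 kcal/mol for the shift of a reaction energy and 0.5 kcal/mol for the change of a difference; in eight pairs out of ten the change stays at 1.0 kcal/mol or less; ranking is possible at B3LYP-D3(BJ)/def2-SVP for 551 pairs: at B3LYP-D3(BJ)/def2-TZVP the ranking comes out the same in 502, opposite in none, too close to call in 49; this pair is part of that count. For a pair of the class that was not counted, take the difference as it stands at B3LYP-D3(BJ)/def2-SVP and use that value at B3LYP-D3(BJ)/def2-TZVP: eight pairs out of ten stay within 1.0 kcal/mol; the ranking is kept in 502 of 551 ranked pairs; for a single reaction energy the median shift is 7.5 kcal/mol, two times the difference's 0.5 kcal/mol or more; the counts compare one setting with the other and give no verdict on either level. This pair: a change of 1.4 kcal/mol in the difference, outside the 1.0 kcal/mol that covers eight pairs in ten; the ranking is the same both times: the difluoromethyl member lies lower at B3LYP-D3(BJ)/def2-SVP and at B3LYP-D3(BJ)/def2-TZVP.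

How often such an estimate holds was counted on some computed cases of the class; for further cases it may hold less often.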